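`CC(C)/[CH:3]=[S+:5]/[O-:2].O=C(C(F)(F)F)[CH:6]=[CH2:7]`

The bonds that have to be made are C3-C7 and O2-C6, and the whole change stands in the reaction as drawn: `CC(C)/[CH:3]=[S+:5]/[O-:2].O=C(C(F)(F)F)[CH:6]=[CH2:7]>>CC(C)[C@H:3]1[S:5][O:2][C@@H:6](C(=O)C(F)(F)F)[CH2:7]1`. C3-S5 drops to a single bond, and C7-C6 drops to a single bond. S5 and O2 are joined on both sides of the drawing.

The step drawn here, read from left to right, is a 1,3-dipolar cycloaddition of a sulfine (a thiocarbonyl oxide) to an alkene.

On the left, C3 carries the isopropyl group and one hydrogen and is double-bonded to S5. S5 bears a formal positive charge and O2 a formal negative charge. In the other molecule, C6 carries the trifluoroacetyl group and C7 is the methylene end of the double bond. One new bond joins carbon to carbon, and the other joins oxygen to carbon. On the right, the formal charges are gone and a ring of five atoms stands in their place. Read round it, the ring goes from C3 to S5, from S5 to O2, from O2 to C6, from C6 to C7 and from C7 back to C3. The isopropyl group stays on C3, and the trifluoroacetyl group stays on C6.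

Now follow the reaction from the reactant end. Energies are given in electronic energy at B3LYP-D3(BJ)/def2-SVP in the gas phase, unless something else is named, and a barrier is counted from the complex of the two partners. This step's numbers are for its endo transition state. Bond orders are Wiberg bond orders in the IAO basis. The two pairs of atoms to watch are C3 with C7 and O2 with C6: at 24% of the stretch of the path in which the bonds change the electronic energy at B3LYP-D3(BJ)/def2-SVP in the gas phase is 9.2 kcal/mol above the complex of the two partners, with C3-C7 at 2.36 Å (bond order 0.20), O2-C6 at 2.47 Å (0.11).

Where does the transition state lie? The transition state comes at 43% of the stretch of the path in which the bonds change. Judged by how far the bond changes have come, the transition state is early.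

How high is that saddle point? The climb comes out as a barrier of 12.1 kcal/mol in electronic energy above the complex of the two partners at B3LYP-D3(BJ)/def2-SVP in the gas phase. Right beside it stands a barrier of 21.2 kcal/mol in electronic energy above the complex of the two partners at ωB97M-V/def2-TZVP//B3LYP-D3(BJ)/def2-SVP in the gas phase.

Do C3-C7 and O2-C6 change together, or one after the other? Along the path O2-C6 lags behind C3-C7.

At what point of the path is each of the two half changed? C3-C7 is half changed at 45% of the stretch of the path in which the bonds change, and O2-C6 is half changed at 66% of that stretch.

How many stages does the path have? The path has a single stage.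

Back to C3 with C7 and O2 with C6, on the other side of the saddle point: at 97% of the stretch of the path in which the bonds change the electronic energy at B3LYP-D3(BJ)/def2-SVP in the gas phase is 21.8 kcal/mol below the complex of the two partners, with C3-C7 at 1.57 Å (bond order 0.98), O2-C6 at 1.61 Å (0.85). At 97% of that stretch the path is not yet at its end: the energy there lies 9.7 kcal/mol above the minimum at the product end of the path. The calculation gives a reaction energy of -31.5 kcal/mol in electronic energy between the minima at the two ends of the path at B3LYP-D3(BJ)/def2-SVP in the gas phase. The def2-SVP basis is too small for the bonds of oxidised sulfur. On the same geometries the more reliable ωB97M-V/def2-TZVP gives this step a reaction energy of -26.0 kcal/mol.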